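`CC(C)O[C@@H:3](C)/[CH:5]=[CH:8]\[CH:2]=[CH2:9]`

Student: When somebody quotes the barrier of this hydrogen shift, which number is meant?

Tutor: Begin with the bonds. H3-C3 breaks and H3-C9 forms. The hydrogen H3 leaves C3, the carbon that carries a methyl group and the isopropoxy oxygen, and arrives at C9, the methylene end of the chain. Between these two carbons lie C5, C8 and C2. In the reactant `CC(C)O[C@@H:3](C)/[CH:5]=[CH:8]\[CH:2]=[CH2:9]` the double bonds are C5-C8 and C2-C9. C5-C8 drops to a single bond, and C2-C9 drops to a single bond as well. C3-C5 rises to a double bond, and C8-C2 rises to a double bond. The product is `CC(C)O/[C:3](C)=[CH:5]/[CH:8]=[CH:2]\[CH3:9]`, where C9 has become a methyl group and the oxygen now stands on a double-bonded carbon.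

Only one molecule takes part, and there is one saddle point. How high does it lie? From which starting point is the height counted? What do other levels of theory give for the same geometries? Does a surrounding medium move the number?

An energy needs a convention, and here it is: barriers are counted from the reactant at its lowest located minimum; unless something else is named they are given in electronic energy, in the gas phase, at ωB97M-V/def2-TZVP//B3LYP-D3(BJ)/def2-SVP. For the shift of H3 the calculation gives a barrier of 36.1 kcal/mol in electronic energy above the reactant at its lowest located minimum at ωB97M-V/def2-TZVP//B3LYP-D3(BJ)/def2-SVP in the gas phase.

Now the starting point. The path that leads down from the saddle point on the reactant side ends in a minimum of its own, and a count from there yields a barrier of 35.2 kcal/mol in electronic energy above the minimum at the reactant end of the path at ωB97M-V/def2-TZVP//B3LYP-D3(BJ)/def2-SVP in the gas phase.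

Next the level of theory, with the geometries kept as they are. Set side by side, the barrier in electronic energy above the reactant at its lowest located minimum in the gas phase, always with the saddle point and the minima on both sides as optimised at B3LYP-D3(BJ)/def2-SVP, comes to 31.8 kcal/mol at B3LYP-D3(BJ)/def2-SVP, 33.2 kcal/mol at B3LYP-D3(BJ)/6-31G(d), 33.5 kcal/mol at ωB97X-D/def2-SVP and 36.1 kcal/mol at ωB97M-V/def2-TZVP. Each can also be held against the level of the geometry itself. For a different basis set, in electronic energy in the gas phase, the change from B3LYP-D3(BJ)/def2-SVP to B3LYP-D3(BJ)/6-31G(d)//B3LYP-D3(BJ)/def2-SVP raises the barrier, counted from the reactant at its lowest located minimum, by 1.4 kcal/mol. For a different functional, in electronic energy in the gas phase, the change from B3LYP-D3(BJ)/def2-SVP to ωB97X-D/def2-SVP//B3LYP-D3(BJ)/def2-SVP raises the barrier, counted from the reactant at its lowest located minimum, by 1.7 kcal/mol.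

The medium remains. With toluene in one continuum model, going from the gas phase to a conductor-like polarizable continuum model of toluene at B3LYP-D3(BJ)/def2-SVP, in electronic energy, moves the barrier, counted from the reactant at its lowest located minimum, by 0.2 kcal/mol, which counts as about the same. With the other model of toluene, going from the gas phase to the SMD (solvation model based on density) continuum model of toluene at B3LYP-D3(BJ)/def2-SVP, in electronic energy, moves the barrier, counted from the reactant at its lowest located minimum, by 0.1 kcal/mol, which counts as about the same. For acetonitrile, going from the gas phase to a conductor-like polarizable continuum model of acetonitrile at B3LYP-D3(BJ)/def2-SVP, in electronic energy, moves the barrier, counted from the reactant at its lowest located minimum, by 0.4 kcal/mol, which counts as about the same. Finally, going from the gas phase to the SMD (solvation model based on density) continuum model of acetonitrile at B3LYP-D3(BJ)/def2-SVP, in electronic energy, moves the barrier, counted from the reactant at its lowest located minimum, by 0.1 kcal/mol, which counts as about the same.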